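In `COC(=O)[C:7](=[CH2:2])[CH2:3][S@@+:4](C)[CH-:5]C(=O)OC>>COC(=O)[C:7]([CH2:2][C@H:5](C(=O)OC)[S:4]C)=[CH2:3]`, the left side carries two ester groups, each on a reacting atom. C5 holds one of them, along with a formal negative charge. Its neighbour S4 holds a formal positive charge and a methyl group. The other ester group stands on C7, an alkene carbon whose double bond runs to the methylene end C2. C3, a methylene carbon, links C7 to S4. So C2 and C5 are the two ends of a chain of five atoms: C2, C7, C3, S4, C5.

Reading across the arrow, C2-C5 forms and C3-S4 breaks. C7-C3 rises to a double bond and C2-C7 drops to a single bond. The sulfur stays on C5 with its methyl group, and both formal charges are gone on the right side.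

The step drawn here, read from left to right, is a [2,3]-sigmatropic rearrangement of an allylic sulfonium or ammonium ylide.

The drawing names the bonds, but it puts no height on the hill. How high is the barrier for this chain of atoms to reorganise? And how much does that number depend on the level of theory a chemist happens to pick? The saddle point and the minima on both sides were optimised at B3LYP-D3(BJ)/def2-SVP, and every other level here is a single point on those structures. Unless something else is named, barriers are counted from the reactant at its lowest located minimum and given in electronic energy, in the gas phase, at B3LYP-D3(BJ)/def2-SVP.

Four other levels are on hand, and the shifts come ahead of the barriers. Two of the four use another basis set: with B3LYP-D3(BJ)/def2-SVP as the reference, B3LYP/6-31G(d)//B3LYP-D3(BJ)/def2-SVP moves the barrier, counted from the reactant at its lowest located minimum, by no more than 0.7 kcal/mol, in electronic energy in the gas phase: the two values count as about the same (this shift includes the effect of dropping the dispersion correction). For its partner, with B3LYP-D3(BJ)/def2-SVP as the reference, B3LYP-D3(BJ)/6-31G(d)//B3LYP-D3(BJ)/def2-SVP moves the barrier, counted from the reactant at its lowest located minimum, by no more than 0.1 kcal/mol, in electronic energy in the gas phase: the two values count as about the same. The remaining two keep the basis set of the geometry and use another functional. Taking the first of them, with B3LYP-D3(BJ)/def2-SVP as the reference, PBE0-D3(BJ)/def2-SVP//B3LYP-D3(BJ)/def2-SVP gives a barrier, counted from the reactant at its lowest located minimum, that is 2.0 kcal/mol higher, in electronic energy in the gas phase. For the second, with B3LYP-D3(BJ)/def2-SVP as the reference, ωB97X-D/def2-SVP//B3LYP-D3(BJ)/def2-SVP gives a barrier, counted from the reactant at its lowest located minimum, that is 5.0 kcal/mol higher, in electronic energy in the gas phase.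

Now for the barriers themselves. The barrier in electronic energy above the reactant at its lowest located minimum in the gas phase, always with the saddle point and the minima on both sides as optimised at B3LYP-D3(BJ)/def2-SVP, comes to 7.8 kcal/mol at B3LYP-D3(BJ)/def2-SVP, 8.5 kcal/mol at B3LYP/6-31G(d), 7.7 kcal/mol at B3LYP-D3(BJ)/6-31G(d), 9.8 kcal/mol at PBE0-D3(BJ)/def2-SVP and 12.8 kcal/mol at ωB97X-D/def2-SVP.

What about the far end of the path, where the product `C=C(C[C@@H](SC)C(=O)OC)C(=O)OC` stands? For the whole step from the reactant, the calculation has a -36.6 kcal/mol reaction energy at B3LYP-D3(BJ)/def2-SVP in the gas phase, in electronic energy, between the reactant and the product, each at its lowest located minimum. The two levels with the other basis set carry a -37.8 kcal/mol reaction energy at B3LYP/6-31G(d)//B3LYP-D3(BJ)/def2-SVP in the gas phase, in electronic energy, between the reactant and the product, each at its lowest located minimum and a -37.7 kcal/mol reaction energy at B3LYP-D3(BJ)/6-31G(d)//B3LYP-D3(BJ)/def2-SVP in the gas phase, in electronic energy, between the reactant and the product, each at its lowest located minimum. The two with the other functionals carry a -36.7 kcal/mol reaction energy at PBE0-D3(BJ)/def2-SVP//B3LYP-D3(BJ)/def2-SVP in the gas phase, in electronic energy, between the reactant and the product, each at its lowest located minimum and a -39.7 kcal/mol reaction energy at ωB97X-D/def2-SVP//B3LYP-D3(BJ)/def2-SVP in the gas phase, in electronic energy, between the reactant and the product, each at its lowest located minimum.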